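The drawing `C[C:8]([CH3:9])=[CH:6][C-:4](C)[N+:7]#[C:1]c1c(F)c(F)c(F)c(F)c1F>>C[C:8](=[CH2:9])/[CH:6]=[C:4](C)\[N:7]=[CH:1]\c1c(F)c(F)c(F)c(F)c1F` places a pentafluorophenyl ring on C1, the nitrile carbon, which is bound to N7, the atom with the formal positive charge. N7 is also bound to C4, which has the formal negative charge and a methyl group of its own. C4 is joined to C6, which carries one hydrogen and a double bond to C8, and C8 bears two methyl groups. One of these methyl groups contains C9, and C9 holds H9, the hydrogen that has to travel. C1 carries no hydrogen in the reactant and carries the former H9 in the product.

The drawing fixes the bond changes: H9-C9 breaks and H9-C1 forms. In the same step C9-C8 rises to a double bond, C6-C4 rises to a double bond, C8-C6 drops to a single bond and C1-N7 drops to a double bond. As drawn, from left to right, this step is a [1,6] shift of hydrogen from a methyl group, cis to the dipole on the far carbon of the vinyl group, to the nitrile carbon of a C-vinyl nitrile ylide, giving a 2-azatriene.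

The drawing leaves three matters open. How far has each of the two bonds to H9 come at the saddle point? Does the moving hydrogen change its charge on the way? How high is the barrier, and where does the step end?

By bond order is meant the Wiberg bond order in the IAO basis, by charge the IAO charge, at B3LYP-D3(BJ)/def2-SVP. The optimised saddle point has H9-C1 at 1.41 Å and H9-C9 at 1.31 Å at the transition state. The same structure has an H9-C1 bond order of 0.40 and an H9-C9 bond order of 0.52. Measured along the path, H9-C1 has covered 43% of the way to its product bond order, and H9-C9 has covered 44% of the way to its product bond order. H9-C9 and H9-C1 are about equally far along at the transition state.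

What of the heavy-atom chain? The saddle point has a C9-C8 bond order of 1.24 at the transition state, a C6-C4 bond order of 1.25 and a C8-C6 bond order of 1.54. At the nitrogen end of that chain stands a C4-N7 bond order of 1.44. In the calculation, the transition state is central, and along the path the bonds change in one stage.

The moving hydrogen has a charge of 0.14 e on H9 at the reactant end of the path and a charge of 0.14 e on H9 at the transition state.

Now the energies. Here the level is ωB97M-V/def2-TZVP//B3LYP-D3(BJ)/def2-SVP in the gas phase, energies are told in electronic energy and a barrier is measured from the reactant at its lowest located minimum, save where something else is named. The climb to the saddle point comes out as a barrier of 14.6 kcal/mol at ωB97M-V/def2-TZVP//B3LYP-D3(BJ)/def2-SVP in the gas phase, in electronic energy, above the reactant at its lowest located minimum. The step ends with a -25.0 kcal/mol reaction energy at ωB97M-V/def2-TZVP//B3LYP-D3(BJ)/def2-SVP in the gas phase, in electronic energy, between the reactant and the product, each at its lowest located minimum.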